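The problem is this reaction: `[H]/N=[C:5](/C)[N@@H+:9]([O-:3])[CH3:8]>>[H]/N=[C:5](/C)[NH:9][O:3][CH3:8]`. A methyl group that stands on a positively charged nitrogen in the reactant stands on the neighbouring oxygen in the product. How high is the barrier, and what is the reaction energy? On the convention in which both are wanted: unless something else is named, an energy here is an electronic energy at B3LYP-D3/TZVP in the gas phase, and a barrier is counted from the reactant as the data set optimised it on its own. The RGD1 data set gives the energies, at B3LYP-D3/TZVP; ours, on the set's geometries, are the bond orders and charges, at B3LYP-D3(BJ)/def2-SVP; the set assigned the saddle point to this reaction with a trained classifier, and it reports no path followed from it at a DFT level. The data set lists this step in the opposite direction: the side told here as the reactant is the one that it lists as the product, and the barrier told here is counted from the data set's own energies of the saddle point and of that side.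

Which bonds change? The reactant `[H]/N=[C:5](/C)[N@H+:9]([CH3:8])[O-:3]` has a nitrogen, N9, with four partners: the amidine carbon C5, a hydrogen, the oxide oxygen O3 and the methyl carbon C8. N9 bears the formal positive charge and O3 the formal negative one. The product `[H]/N=[C:5](/C)[NH:9][O:3][CH3:8]` is drawn with no formal charges, and in it C8 is bonded to O3. So C8-N9 breaks and C8-O3 forms, while the nitrogen-oxygen bond is drawn in both structures.

What kind of transition state does that require? C8, N9 and O3 are the reacting atoms, and N9 and O3 are bonded to each other. The methyl carbon therefore has to be near both at the saddle point, which closes a ring of three atoms.

Where would the methyl carbon sit in that ring? The forecaster pictured it bridging the two atoms at roughly equal distances. It reasoned that the carbon should stay somewhat closer to the nitrogen, since the forecaster mistakenly judged the carbon-nitrogen bond the stronger one of the two, though a carbon-oxygen single bond is normally the stronger.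

For the saddle point the calculation gives C8-N9 at 1.84 Å and C8-O3 at 1.92 Å at the transition state. On the breaking bond: the forecast of 1.95 Å for C8-N9 was 0.11 Å too long, which counts as a hit. On the forming bond: the forecast of 2.00 Å for C8-O3 was 0.08 Å too long, which counts as a hit.

How much bonding does the methyl carbon keep there? The convention comes before the values: charges are IAO charges and bond orders are Wiberg bond orders in the IAO basis, at B3LYP-D3(BJ)/def2-SVP on the data set's geometries. The calculation gives a bond order of 0.48 for C8-N9 at the transition state and a bond order of 0.40 for C8-O3. On the share of change: C8-N9 has made 50% of its change in bond order, and C8-O3 has made 37% of its change in bond order. On where the saddle point stands between the two sides: this is a central transition state.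

What happens next to the ring? C5 is drawn singly bonded to N9 on both sides, and the calculation gives a bond order of 1.02 for N9-C5 at the transition state. The charges of the three ring atoms show N9 with a charge of -0.09 e, C8 with a charge of -0.15 e and O3 with a charge of -0.54 e.

How high should the barrier be? The forecaster reasoned that the migrating carbon would have only one orbital with which to bind two partners. It reasoned that the short nitrogen-oxygen bond would force very acute angles in the bridge. The forecaster thought that the amidine group would help only a little by spreading out charge on the nitrogen, so the forecaster expected a steep climb.

The calculation gives a barrier of 55.5 kcal/mol in electronic energy at B3LYP-D3/TZVP in the gas phase (above the reactant as the data set optimised it on its own). On this height: the blind forecast of 50.0 kcal/mol for the barrier in electronic energy at B3LYP-D3/TZVP in the gas phase (above the reactant as the data set optimised it on its own) was 5.5 kcal/mol too low.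

What is the reaction energy? Between the charge-separated reactant and the neutral product the calculation gives a reaction energy of -18.1 kcal/mol in electronic energy at B3LYP-D3/TZVP in the gas phase (between the molecules of the two sides, each as the data set optimised it on its own). For the way back, methyl from oxygen to nitrogen, it gives a 73.7 kcal/mol reverse barrier in electronic energy at B3LYP-D3/TZVP in the gas phase (above the product as the data set optimised it on its own).

In short: a barrier of 55.5 kcal/mol in electronic energy at B3LYP-D3/TZVP in the gas phase (above the reactant as the data set optimised it on its own); a reaction energy of -18.1 kcal/mol in electronic energy at B3LYP-D3/TZVP in the gas phase (between the molecules of the two sides, each as the data set optimised it on its own).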